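I start with what is drawn. One molecule is `c1ccc([N-:6][N+:9]#[CH:7])cc1`. Its chain runs C7, N9, N6. C7 carries one hydrogen and nothing else. N9 sits in the middle with the formal plus charge and bears no group of its own. N6 carries the formal minus charge and the phenyl group. The other molecule is `COC[CH:4]=[CH2:3]`. Its double bond joins C4 and C3. C3 is a bare methylene end. C4 carries one hydrogen and the methoxymethyl group, and the ether oxygen stands one carbon away from C4.

Two ends on the chain, two ends on the alkene: I count two ways to join them. One is the substituted carbon at carbon path: `c1ccc([N-:6][N+:9]#[CH:7])cc1.COC[CH:4]=[CH2:3]>>COC[C@H:4]1[CH:7]=[N:9][N:6](c2ccccc2)[CH2:3]1`. Here C7-C4 forms and N6-C3 forms. The other is the substituted carbon at nitrogen path: `c1ccc([N-:6][N+:9]#[CH:7])cc1.COC[CH:4]=[CH2:3]>>COC[C@H:4]1[N:6](c2ccccc2)[N:9]=[CH:7][CH2:3]1`. Here C7-C3 forms and N6-C4 forms. Each path makes two new bonds and closes a ring of five atoms. In both products C4-C3 drops to a single bond. C7-N9 is drawn triple in the chain and double in the ring. The methoxymethyl group ends up beside C7 in one product and beside N6 in the other. So the fork comes down to one thing: which end of the chain meets C4.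

Now the forecast made from the structures alone. The forecaster reasoned that the chain would hold its largest frontier-orbital density at C7. It reasoned that the alkene would hold its largest coefficient at C3. Matching large with large should favour C7-C3, with N6 left to close onto C4. The forecaster thought that the narrow tip at C7 would gain nothing at the substituted carbon. The forecaster judged that the ether oxygen would only mildly polarise the alkene. The forecaster expected that the substituted carbon at nitrogen path would have the lower barrier.

What follows is electronic energy at ωB97M-V/def2-TZVP on geometries from B3LYP-D3(BJ)/def2-SVP in the gas phase, with each barrier counted from the separated molecules, wherever nothing else is named. On the barriers, the blind forecast that the substituted carbon at nitrogen path would have the lower barrier does not hold: the barrier in electronic energy above the separated molecules at ωB97M-V/def2-TZVP//B3LYP-D3(BJ)/def2-SVP in the gas phase on the substituted carbon at nitrogen path, 6.0 kcal/mol, and that on the substituted carbon at carbon path, 5.8 kcal/mol, are about the same.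

Next I go to the saddle points themselves. In each path the reacting atoms form a ring of five atoms at the transition state. How far have the two new bonds come? Charges are IAO charges and bond orders are Wiberg bond orders in the IAO basis, at B3LYP-D3(BJ)/def2-SVP. I take the substituted carbon at carbon path now. C7-C4 has made 24% of its change in bond order at the transition state of the substituted carbon at carbon path, and N6-C3 has made 19% of its change in bond order. Then I turn to the substituted carbon at nitrogen path. C7-C3 has made 25% of its change in bond order at the transition state of the substituted carbon at nitrogen path, and N6-C4 has made 18% of its change in bond order. I can place both saddle points on their paths: the transition state is early in both paths.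

Time to commit on the fork. The barrier in electronic energy above the separated molecules at ωB97M-V/def2-TZVP//B3LYP-D3(BJ)/def2-SVP in the gas phase of the substituted carbon at carbon path and that of the substituted carbon at nitrogen path lie 0.2 kcal/mol apart, which counts as about the same. The substituted carbon at carbon path and the substituted carbon at nitrogen path lie too close to name a winner.

What do the two transition states look like atom by atom? I begin with the carbons of the substituted carbon at carbon path, where I read -0.10 e on C7 at the transition state of the substituted carbon at carbon path, -0.14 e on C4 and -0.28 e on C3. I do the same for the substituted carbon at nitrogen path, where I read -0.12 e on C7 at the transition state of the substituted carbon at nitrogen path, -0.14 e on C4 and -0.30 e on C3. Then the nitrogen that bears the phenyl group: the charge on N6 at the transition state of the substituted carbon at nitrogen path, -0.20 e, and that at the transition state of the substituted carbon at carbon path, -0.21 e, are about the same.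

A second pair of barriers comes next, and the barrier in electronic energy above the separated molecules at B3LYP-D3(BJ)/def2-SVP in the gas phase on the substituted carbon at nitrogen path, 2.4 kcal/mol, and that on the substituted carbon at carbon path, 2.6 kcal/mol, are about the same.

Last I look at the two products. The reaction energy in electronic energy between the separate, relaxed molecules of the two sides at ωB97M-V/def2-TZVP//B3LYP-D3(BJ)/def2-SVP in the gas phase on the substituted carbon at nitrogen path, -70.5 kcal/mol, is lower than that on the substituted carbon at carbon path, -69.2 kcal/mol.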